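`C[C:4]#[C:9]C.Br[B:6](Br)[Br:1]`

Each of the two alkyne carbons, C4 and C9, carries one methyl group beside the triple bond between them. On the other molecule the boron atom B6 carries three bromine atoms, and one of these is labelled Br1. The two ends of the alkyne are alike as drawn, so the labels alone tell them apart. The step as drawn is `C[C:4]#[C:9]C.Br[B:6](Br)[Br:1]>>C/[C:4](=[C:9](\C)[Br:1])[B:6](Br)Br`.

The step drawn here, read from left to right, is a haloboration of an alkyne, boron and the halogen adding to one side over four centres.

What changes between the two sides? C4-B6 forms, C9-Br1 forms and B6-Br1 breaks: two new bonds and one lost. The carbon-carbon triple bond is drawn as a double bond in the product. There C4 holds its methyl group and a boron with two bromine atoms, and C9 holds its methyl group and Br1.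

Where do the structures of the path come from? The saddle point and the minima on both sides were optimised at B3LYP-D3(BJ)/def2-SVP, in gas phase. Three further levels are single points on those geometries: B3LYP/def2-SVP, B3LYP-D3(BJ)/def2-TZVP and M06-2X/def2-TZVP. Two questions are open. How high is the barrier at each of these levels? And how far does each number stand from the one at the geometry's own level?

Take the height. Barriers are counted from the separated molecules; unless something else is named they are given in electronic energy, in the gas phase, at B3LYP-D3(BJ)/def2-SVP. For the saddle point as found, the calculation has a barrier in electronic energy above the separated molecules at B3LYP-D3(BJ)/def2-SVP in the gas phase that comes to 3.5 kcal/mol. Taking the single points in the order named, the step shows a barrier in electronic energy above the separated molecules at B3LYP/def2-SVP//B3LYP-D3(BJ)/def2-SVP in the gas phase that comes to 12.9 kcal/mol. The next one brings a barrier in electronic energy above the separated molecules at B3LYP-D3(BJ)/def2-TZVP//B3LYP-D3(BJ)/def2-SVP in the gas phase that comes to 5.3 kcal/mol. For the last of the three, the saddle point stands at a barrier in electronic energy above the separated molecules at M06-2X/def2-TZVP//B3LYP-D3(BJ)/def2-SVP in the gas phase that comes to 8.3 kcal/mol.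

What of the two ends of the step, the alkyne with its boron partner on one side and the product on the other? The geometry's own level assigns them a -19.8 kcal/mol reaction energy in electronic energy between the separate, relaxed molecules of the two sides at B3LYP-D3(BJ)/def2-SVP in the gas phase. The single points, in the same order, begin with a -11.4 kcal/mol reaction energy in electronic energy between the separate, relaxed molecules of the two sides at B3LYP/def2-SVP//B3LYP-D3(BJ)/def2-SVP in the gas phase. Next stands a -17.6 kcal/mol reaction energy in electronic energy between the separate, relaxed molecules of the two sides at B3LYP-D3(BJ)/def2-TZVP//B3LYP-D3(BJ)/def2-SVP in the gas phase. The third single point yields a -15.4 kcal/mol reaction energy in electronic energy between the separate, relaxed molecules of the two sides at M06-2X/def2-TZVP//B3LYP-D3(BJ)/def2-SVP in the gas phase.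

That leaves the distance of each barrier from the one at the geometry's own level. For the single point named first, in electronic energy in the gas phase, the change from B3LYP-D3(BJ)/def2-SVP to B3LYP/def2-SVP//B3LYP-D3(BJ)/def2-SVP raises the barrier, counted from the separated molecules, by 9.4 kcal/mol. For the next, in electronic energy in the gas phase, the change from B3LYP-D3(BJ)/def2-SVP to B3LYP-D3(BJ)/def2-TZVP//B3LYP-D3(BJ)/def2-SVP raises the barrier, counted from the separated molecules, by 1.8 kcal/mol. Then, for the third, in electronic energy in the gas phase, the change from B3LYP-D3(BJ)/def2-SVP to M06-2X/def2-TZVP//B3LYP-D3(BJ)/def2-SVP raises the barrier, counted from the separated molecules, by 4.8 kcal/mol.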